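`Cc1ccc2c3c1C[C@@H]1[C@@H]4C[C@@H](C)[C@@](C[C:6]2=[O:1])(C(=O)O4)[C@]31O.[RuH2:4]<-1<-2(<-[NH:3](CC[P]1(C(C)C)C(C)C)CC[P]2(C(C)C)C(C)C)<-[C-]#[O+]`

The aromatic ring with its methyl group, the lactone and the tertiary hydroxyl group keep all their bonds on both sides of the step, and Ru4 keeps its other hydride. N3 also keeps H3. The step is drawn here: `Cc1ccc2c3c1C[C@@H]1[C@@H]4C[C@@H](C)[C@@](C[C:6]2=[O:1])(C(=O)O4)[C@]31O.[RuH2:4]<-1<-2(<-[NH:3](CC[P]1(C(C)C)C(C)C)CC[P]2(C(C)C)C(C)C)<-[C-]#[O+]>>Cc1ccc2c3c1C[C@@H]1[C@@H]4C[C@@H](C)[C@@](C[C@@H:6]2[O-:1])(C(=O)O4)[C@]31O.[RuH+:4]<-1<-2(<-[P](C(C)C)(C(C)C)CC[NH:3]2CC[P]1(C(C)C)C(C)C)<-[C-]#[O+]`. What happens here is a hydride transfer from ruthenium to a carbonyl carbon, which gives an ion pair. What sits on the metal? In the starting complex Ru4 carries carbon monoxide and an amine pincer with two diisopropylphosphino arms. An arrow in the drawing is a bond whose two electrons come from the ligand. Geometries and energies stem from OrbMol v2 (a neural network potential). In the reactant form, C6 carries O1 as a ketone and is bonded to the aromatic ring and to a methylene group of the cage. In the product form, O1 is an alkoxide oxygen. In the drawing C6-H4 forms while Ru4-H4 breaks. The two molecules lie together as one complex at the start.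

The forecaster saw the structures, the type of step, the method and a remark on the start, but no number. The forecaster judged H4 strongly hydridic, as it sat opposite another strong donor and the electron-rich phosphine arms pushed it further, with carbon monoxide only partly offsetting this. It reasoned that delivery was outer-sphere and concerted in spirit, with H4 moving to C6 while N3-H3 hydrogen-bonded to O1 and held the developing alkoxide near the metal cation. It judged C6 less electrophilic and somewhat hindered, the ketone being conjugated with an electron-rich aromatic ring and flanked by a bulky cage, and it expected this to raise the barrier modestly. It allowed for help from the hydroxyl group, which it mistakenly thought might offer a second hydrogen bond to O1 (the group lies across the ring, out of reach of O1), and from the electron-withdrawing cage, which slightly stabilised the charge. The forecaster granted that separating charge in the gas phase was normally costly, yet it reasoned that a tight ion pair, an open site on the cation and strong hydrogen bonding left the step only mildly uphill. From that it expected the saddle point somewhat past midway, with Ru4-H4 stretched and C6-H4 still long.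

What did the calculation find? OrbMol v2 aims to copy ωB97M-V/def2-TZVPD; a small network trained at this level on similar steps corrected its electronic energies. The electronic energies hold no zero-point energy, and a hydrogen moves in this step. The scale is gas-phase electronic energy, from the starting minimum. The hydride transfer climbs to a saddle point 7.7 kcal/mol above the start. A single arrangement and conformer of the partners was followed, and a lower one is not ruled out. For the barrier the guess was 11.0 kcal/mol, 3.3 kcal/mol too high. The step ends 3.2 kcal/mol above its start, leaving a barrier that comes to 4.5 kcal/mol for the way back. The guess of 4.0 kcal/mol for the end minus the start was 0.8 kcal/mol too high. How does the step finish? The step ends at an ion pair, in which O1 is held by H3 on N3. At the end H4 still bridges to Ru4, a contact that is not drawn.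

Where is the hydride at the transition state? C6-H4 is 1.57 Å at the transition state, and Ru4-H4 is 1.76 Å at the transition state. The forecast of 1.58 Å for C6-H4 in the transition state ended up 0.01 Å too long. The guess of 1.85 Å for Ru4-H4 at the saddle point ended up 0.09 Å too long. The angle Ru4-H4-C6 measures 149° in the transition state. What holds the oxygen at that point? O1···H3 is 1.94 Å in the transition state, and N3-H3 is 1.03 Å at the saddle. The angle N3-H3-O1 measures 138° at the saddle point. O1-C6 is 1.26 Å at the transition state, and at the saddle point Ru4-N3 is 2.19 Å. No bond lengths are given for the start and the end, as too few were checked. The earlier and later steps of the cycle were left out.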